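The sulfine `CCC/[C:4](C)=[S+:5]/[O-:2]` meets the terminal alkyne `C1CC1[C:3]#[CH:1]`, and the two can join in two ways. In the sulfine, S5 stands between O2 and C4, which carries a methyl and a propyl group, and the drawing puts a formal positive charge on S5 and a formal negative charge on O2. The alkyne has two carbons to offer: C3, which carries the cyclopropyl ring, and C1, which carries the hydrogen. C4 and O2 are the two ends that must take up these carbons, and what differs between the paths is which carbon goes to which end.

One pairing is drawn as `CCC/[C:4](C)=[S+:5]/[O-:2].C1CC1[C:3]#[CH:1]>>CCC[C@:4]1(C)[S:5][O:2][CH:1]=[C:3]1C1CC1`. Here C4-C3 forms and O2-C1 forms, and this is the substituted carbon at carbon path. The substituted carbon at carbon path: this sulfine has two forms, and this step starts from the one with the larger group on carbon across from the oxygen; its barrier and reaction energy count from that form alone. The other pairing is drawn as `CCC/[C:4](C)=[S+:5]/[O-:2].C1CC1[C:3]#[CH:1]>>CCC[C@@:4]1(C)[S:5][O:2][C:3](C2CC2)=[CH:1]1`. Here C4-C1 forms and O2-C3 forms, and this is the substituted carbon at oxygen path. The substituted carbon at oxygen path: this sulfine has two forms, and this step starts from the one with the larger group on carbon across from the oxygen; its barrier and reaction energy count from that form alone.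

Each product is a ring of five atoms: C4, S5, O2 and the two alkyne carbons. In either one C4-S5 drops to a single bond, and C3-C1 is drawn as a double bond. The products differ in the neighbour of the ring carbon that carries the cyclopropyl group: C4 in one, O2 in the other.

Three questions stand open. How far has each new bond come at each transition state? How high is each barrier? Of the two new bonds on a path, does one run ahead of its partner?

Throughout, the bond orders are of Wiberg's kind, in the IAO basis, at B3LYP-D3(BJ)/def2-SVP. Begin with the pairing of C3 to C4. The optimised saddle point has lengths of 2.31 Å for C4-C3 and 2.05 Å for O2-C1 at the transition state of the substituted carbon at carbon path. In bond order, C4-C3 has covered 32% of the way to its product bond order, and O2-C1 has covered 32% of the way to its product bond order.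

Now the pairing of C1 to C4. Its saddle point has lengths of 2.12 Å for C4-C1 and 2.35 Å for O2-C3 at the transition state of the substituted carbon at oxygen path. In bond order, C4-C1 has covered 38% of the way to its product bond order, and O2-C3 has covered 21% of the way to its product bond order.

Next come the heights of the two saddle points. For the energies, unless something else is named, barriers are counted from the separated molecules and given in electronic energy, in the gas phase, at ωB97M-V/def2-TZVP//B3LYP-D3(BJ)/def2-SVP. In the calculation, going from the substituted carbon at carbon path to the substituted carbon at oxygen path lowers the barrier in electronic energy above the separated molecules at ωB97M-V/def2-TZVP//B3LYP-D3(BJ)/def2-SVP in the gas phase by 3.3 kcal/mol, from 26.8 kcal/mol to 23.5 kcal/mol. The substituted carbon at oxygen path is favoured over the substituted carbon at carbon path, of the paths computed. Of the products, the calculation reports that the reaction energy in electronic energy between the separate, relaxed molecules of the two sides at ωB97M-V/def2-TZVP//B3LYP-D3(BJ)/def2-SVP in the gas phase on the substituted carbon at carbon path, -46.8 kcal/mol, is higher than that on the substituted carbon at oxygen path, -49.3 kcal/mol.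

Then the structures of the two saddle points, one question at a time. Does one new bond run ahead of its partner? At the transition state of the substituted carbon at carbon path, C4-C3 and O2-C1 are about equally far along. At the transition state of the substituted carbon at oxygen path, O2-C3 is less advanced than C4-C1. Where along the way do the two saddle points stand? The transition state is early in both paths. And with the method that produced the geometries? The barrier in electronic energy above the separated molecules at B3LYP-D3(BJ)/def2-SVP in the gas phase on the substituted carbon at oxygen path, 14.2 kcal/mol, is lower than that on the substituted carbon at carbon path, 17.0 kcal/mol.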